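Exam question: trace the reaction `COC/[CH:3]=[N+:8]1/CCC(=O)[N-:7]1.C[N:9]=[CH2:2]>>COC[C@@H:3]1[N:8]2CCC(=O)[N:7]2[CH2:2][N:9]1C` along its path and state where the transition state lies, how far the forming bonds have come there and how high the barrier stands.

Two bonds have to be made: C3-N9 forms and N7-C2 forms. No bond has to be broken outright. C3-N8 drops to a single bond, and N9-C2 drops to a single bond. As drawn, from left to right, this step is a 1,3-dipolar cycloaddition of an azomethine imine to an imine.

The structures show what has to meet what. The molecule `COC/[CH:3]=[N+:8]1/CCC(=O)[N-:7]1` holds a five-membered ring of N8, N7 and three carbon atoms. N8 carries the positive formal charge and N7 the negative one, and the carbonyl carbon of the ring is bonded to N7. Outside the ring stands C3, double-bonded to N8 and bearing a methoxymethyl group and one hydrogen. Its partner, `[CH2:2]=[N:9]C`, has a methyl group on N9, and N9 is double-bonded to the methylene carbon C2. Joining C3 to N9 and N7 to C2 closes a second five-membered ring, made up of C3, N8, N7, C2 and N9, and this ring has the atoms N7 and N8 in common with the original one. The result is the neutral bicyclic molecule `COC[C@H:3]1[N:9](C)[CH2:2][N:7]2C(=O)CC[N:8]12`, in which both formal charges are gone and C3 is a stereocentre carrying hydrogen, the methoxymethyl group, N8 and N9.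

For the path itself, the setting, unless another is named: electronic energy, B3LYP-D3(BJ)/def2-SVP, the gas phase, with a barrier measured from the complex of the two partners. In what comes, charges are IAO charges and bond orders are Wiberg bond orders in the IAO basis. The path runs in one stage. The transition state followed here is the exo one.

Where does the transition state lie? The transition state comes at 57% of the stretch of the path in which the bonds change. The atoms to look at there are C3 with N9 and N7 with C2: once 57% of the stretch of the path in which the bonds change lies behind, the electronic energy at B3LYP-D3(BJ)/def2-SVP in the gas phase has come to 19.4 kcal/mol above the complex of the two partners; C3-N9 measures 2.02 Å (bond order 0.45), N7-C2 measures 2.09 Å (0.40).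

How far have the two forming bonds come on average at this transition state? At the transition state the two forming bonds stand, on average, at 43% of their change in bond order; under 40% counts as early and over 60% as late, so it is central; the per cent of the stretch measures something else, the place on the way.

How high is the barrier? The calculation puts the climb at a 19.4 kcal/mol barrier above the complex of the two partners, in electronic energy at B3LYP-D3(BJ)/def2-SVP in the gas phase, and beside it stands a 21.5 kcal/mol barrier above the complex of the two partners, in electronic energy at ωB97M-V/def2-TZVP//B3LYP-D3(BJ)/def2-SVP in the gas phase.

Then C3-N9 and N7-C2 are the bonds to read again: once 100% of the stretch of the path in which the bonds change lies behind, the electronic energy at B3LYP-D3(BJ)/def2-SVP in the gas phase has come to 9.1 kcal/mol below the complex of the two partners; C3-N9 measures 1.52 Å (bond order 0.94), N7-C2 measures 1.52 Å (0.92). From the point at 100% of that stretch the energy has 13.5 kcal/mol yet to fall to the minimum at the product end of the path. The calculation gives a reaction energy that comes to -22.6 kcal/mol between the minima at the two ends of the path, in electronic energy at B3LYP-D3(BJ)/def2-SVP in the gas phase.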